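Start from the reaction as drawn: `COc1cccc(/[CH:9]=[S+:1]/[O-:3])c1.C[C:2]#[C:7]Br>>COc1cccc([C@@H:9]2[S:1][O:3][C:2](C)=[C:7]2Br)c1`. What was the forecaster's first thought? The forecaster pictured C9, S1 and O3 as a three-atom dipole with two unequal ends.

As drawn, from left to right, this step is a 1,3-dipolar cycloaddition of a sulfine (a thiocarbonyl oxide) to an alkyne.

Partner A is `COc1cccc(/[CH:9]=[S+:1]/[O-:3])c1`, which bears S1, O3 and C9, and partner B is `C[C:2]#[C:7]Br`, which bears C2 and C7. Now read the drawing with me. S1 is bonded to both C9 and O3, C9 carries the aryl ring with its methoxy group, C7 carries the bromine and C2 carries the methyl group. Two bonds form, C9-C7 and O3-C2. The product ring, as drawn, has five members.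

Will the two new bonds look alike at the transition state? The forecaster reasoned that C9 would be the softer end of the dipole. It judged O3 to be the harder end, and it expected the bond from O3 to lag. The forecaster argued that the bromine would make C7 the better partner for C9. So the forecaster expected C9-C7 to be noticeably shorter than O3-C2 at the transition state.

How high should the climb be? The forecaster assumed that a sulfine would be a reasonably reactive dipole. It argued that the aryl ring and the methoxy group would stabilise that dipole and add to the cost of disturbing it. It thought that the alkyne would be an unactivated partner. And the look of the transition state? The forecaster reasoned that a strongly exothermic ring closure, with one bond advanced and the other still long, would give a central transition state.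

Now leave the forecast and open the calculation. The saddle point has a single imaginary frequency of 388i cm-1, and you can see how the motion is shared out there: of the stretching of the two forming bonds in the imaginary mode, C9-C7 makes up 59%. Along the path the bonds change in one stage.

What about the energies? Unless something else is named, an energy here is an electronic energy at ωB97X-D/def2-TZVP on geometries from B3LYP-D3(BJ)/def2-SVP in the gas phase, and a barrier is counted from the complex of the two partners. The step as a whole comes with a -48.8 kcal/mol reaction energy in electronic energy between the minima at the two ends of the path at ωB97X-D/def2-TZVP//B3LYP-D3(BJ)/def2-SVP in the gas phase. The climb to the saddle point comes out as a 26.6 kcal/mol barrier in electronic energy above the complex of the two partners at ωB97X-D/def2-TZVP//B3LYP-D3(BJ)/def2-SVP in the gas phase. The blind forecast of 18.0 kcal/mol for the barrier in electronic energy above the complex of the two partners at ωB97X-D/def2-TZVP//B3LYP-D3(BJ)/def2-SVP in the gas phase came out 8.6 kcal/mol too low.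

Which pair of frontier orbitals faces the other across the smaller distance? The gap from the HOMO of partner A to the LUMO of partner B at B3LYP-D3(BJ)/def2-SVP, 6.4 eV, is larger than the gap from the HOMO of partner B to the LUMO of partner A at B3LYP-D3(BJ)/def2-SVP, 4.3 eV.

Next, the geometry of the two new bonds. The optimised structure has a C9-C7 distance of 2.27 Å at the transition state. The forecast of 2.22 Å for C9-C7 came out 0.05 Å too short, which counts as a hit. Turn to the oxygen end, where you find an O3-C2 distance of 2.19 Å. The forecast of 2.50 Å for O3-C2 came out 0.31 Å too long. The guess that C9-C7 would be noticeably shorter than O3-C2 does not hold: C9-C7 is the longer of the two. For scale, look at the finished ring, which has a C9-C7 distance of 1.51 Å at the product end of the path and an O3-C2 distance of 1.36 Å.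

You need one convention before going on: the bond orders are of Wiberg's kind, in the IAO basis and the charges are IAO charges, at B3LYP-D3(BJ)/def2-SVP. How far have the new bonds come? The bond order of C9-C7 at the transition state, 0.30, and that of O3-C2, 0.26, are about the same. Among the bonds already present in the partners, the calculation shows a C9-S1 bond order of 1.30 at the transition state, a C7-C2 bond order of 2.41 and an S1-O3 bond order of 1.15.

What do the charges show? On the carbon that meets O3 you find C2 with a charge of -0.04 e at the reactant end of the path and C2 with a charge of 0.06 e at the transition state. The oxygen itself appears as O3 with a charge of -0.78 e at the reactant end of the path and O3 with a charge of -0.71 e at the transition state.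

Put the new bonds on a common scale. C9-C7 has covered 30% of the way to its product bond order, and O3-C2 has covered 24% of the way to its product bond order. The two forming bonds have made 27% of their change in bond order on average.

As to the look of the saddle point, the blind forecast that the transition state would be central does not hold: the transition state is early.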